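In `[H]/N=[CH:7]/[CH2:2]/[C:1](N)=[N:4]/N` the reacting atoms lie along an open chain that runs C7, C2, C1, N4. C7 bears one hydrogen and a double bond to a nitrogen that carries a hydrogen of its own. C2 is a methylene group linking C7 to C1. C1 bears an amino group and a double bond to N4, and N4 bears a second amino group, so a nitrogen-nitrogen bond stands next to that double bond. The step leads from this molecule to its isomer `[H]/N=[CH:7]/[N:4](N)[C:1](N)=[CH2:2]`. By its class are meant the steps of two public data sets, computed anew, that share its pattern of bonds formed, broken and changed in order between the same elements. Both structures are neutral as drawn, and neither holds a ring.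

One bond forms and one breaks. C7-N4 is the new bond and C2-C7 is lost, so C7 leaves C2 and ends on N4, taking its hydrogen and its doubly bound nitrogen along. Two further bonds change in order in the same step: C2-C1 rises to a double bond and C1-N4 drops to a single bond. At the saddle point the reacting atoms C7, C2, C1 and N4 form a ring of four atoms. C2 is left as a methylene end on a new carbon-carbon double bond, with C1 still bearing its amino group. N4 now bears three single bonds, to C1, to C7 and to its amino group. The double bond between C7 and its outer nitrogen stands in both structures, and no hydrogen changes its atom.

On geometries from B3LYP-D3(BJ)/def2-SVP throughout: electronic energies in the gas phase, with barriers from the minimum at the reactant end of the path. This step's barrier reads 51.3 kcal/mol at B3LYP/def2-SVP and 50.9 kcal/mol at B3LYP-D3(BJ)/def2-SVP, a move by -0.4 kcal/mol. For that change the class's median is -0.1 kcal/mol over 282 steps computed alike; eight of ten lie between -0.8 kcal/mol and +0.5 kcal/mol; this step lies inside that span. The class's median move, -0.1 kcal/mol, is small: what counts on a next step of this class computed alike is the allowance: the barrier at B3LYP/def2-SVP with the median added came within 0.7 kcal/mol of the barrier at B3LYP-D3(BJ)/def2-SVP in eight of ten or more of these steps. This step's own sum, 51.2 kcal/mol, misses its barrier at B3LYP-D3(BJ)/def2-SVP by 0.3 kcal/mol: within the allowance; with nothing added the two barriers lie 0.4 kcal/mol apart; this step is itself among the 282 steps counted.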